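`COC[NH2+:8][BH3-:3].C/[N:1]=[CH:2]/c1ccoc1`

In one molecule, two adjacent atoms carry the groups that matter here. Nitrogen N8 bears a methoxymethyl group, a formal positive charge, boron B3 and two hydrogens, one of them H8. Boron B3, formally negative, bears three hydrogens, one of them H3. In the other molecule, a double bond joins N1, which bears a methyl group, to C2, which bears a furan ring and one hydrogen. As drawn, the step is `COC[NH2+:8][BH3-:3].C/[N:1]=[CH:2]/c1ccoc1>>COC[NH:8][BH2:3].C[NH:1][CH2:2]c1ccoc1`. The step drawn here, read from left to right, is a transfer of two hydrogens from an amine borane to an imine. Reading across the arrow, H8-N8 and B3-H3 break, H8-N1 and H3-C2 form, and C2-N1 drops to a single bond. H8 ends on N1 and the former H3 on C2, and N8 stays joined to B3 in the boron-containing product.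

How high does the saddle point between these two ends lie? Does its height remain one number when another method is applied to the same geometries, or when a continuum medium is placed around them? And where does the path end in energy?

Unless something else is named, barriers are counted from the separated molecules and given in electronic energy, in the gas phase, at ωB97M-V/def2-TZVP//B3LYP-D3(BJ)/def2-SVP. The step faces a 15.4 kcal/mol barrier above the separated molecules, in electronic energy at ωB97M-V/def2-TZVP//B3LYP-D3(BJ)/def2-SVP in the gas phase. That is one number for one saddle point, and other methods can be applied to the very same structures. In the calculation, with the saddle point and the minima on both sides kept as optimised at B3LYP-D3(BJ)/def2-SVP, the barrier in electronic energy above the separated molecules in the gas phase comes to 8.0 kcal/mol at B3LYP-D3(BJ)/def2-SVP, 12.7 kcal/mol at B3LYP-D3(BJ)/def2-TZVP, 13.0 kcal/mol at M06-2X/6-311+G(d,p), 12.4 kcal/mol at M06-2X/6-31G(d) and 15.4 kcal/mol at ωB97M-V/def2-TZVP.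

These entries can also be read as shifts from the method that produced the geometries. Within one functional, going from B3LYP-D3(BJ)/def2-SVP to B3LYP-D3(BJ)/def2-TZVP//B3LYP-D3(BJ)/def2-SVP, in electronic energy in the gas phase, raises the barrier, counted from the separated molecules, by 4.7 kcal/mol. With a change of functional, going from B3LYP-D3(BJ)/def2-SVP to M06-2X/6-311+G(d,p)//B3LYP-D3(BJ)/def2-SVP, in electronic energy in the gas phase, raises the barrier, counted from the separated molecules, by 5.0 kcal/mol. With another basis set under that functional, going from B3LYP-D3(BJ)/def2-SVP to M06-2X/6-31G(d)//B3LYP-D3(BJ)/def2-SVP, in electronic energy in the gas phase, raises the barrier, counted from the separated molecules, by 4.4 kcal/mol.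

The medium comes next, with two solvents, each under two continuum models. In one solvent, at B3LYP-D3(BJ)/def2-SVP, in electronic energy, a conductor-like polarizable continuum model of acetonitrile in place of the gas phase raises the barrier, counted from the separated molecules, by 7.3 kcal/mol. With its other model, at B3LYP-D3(BJ)/def2-SVP, in electronic energy, the SMD (solvation model based on density) continuum model of acetonitrile in place of the gas phase raises the barrier, counted from the separated molecules, by 7.7 kcal/mol. In the remaining solvent, at B3LYP-D3(BJ)/def2-SVP, in electronic energy, a conductor-like polarizable continuum model of toluene in place of the gas phase raises the barrier, counted from the separated molecules, by 4.2 kcal/mol. With the other model here, at B3LYP-D3(BJ)/def2-SVP, in electronic energy, the SMD (solvation model based on density) continuum model of toluene in place of the gas phase raises the barrier, counted from the separated molecules, by 3.9 kcal/mol.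

The open question is now where the step leads. The path has a reaction energy of -21.6 kcal/mol between the minima at the two ends of the path, in electronic energy at B3LYP-D3(BJ)/def2-SVP in the gas phase. The step has a reaction energy of -24.3 kcal/mol between the minima at the two ends of the path, in electronic energy at ωB97M-V/def2-TZVP//B3LYP-D3(BJ)/def2-SVP in the gas phase.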